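`C[C:9]1(O)[NH:12][C:4](=O)N[NH:6]1>>[H]/[N:12]=[C:9](/C)O.O=[C:4]1N[NH:6]1` is the first reaction, `C=[C:11]([N:7](C)[NH2:1])[CH2:13]C>>C[CH3:13].[H]/[N:1]=[N+:7](/C)[C-:11]=C` the second reaction. Each drawing has one molecule on the left and two on the right, and the two drawings share no atom and no label.

The first reaction starts from `C[C:9]1(O)[NH:12][C:4](=O)N[NH:6]1`. The molecule is a ring of five members: C9, N12, C4, an unlabelled nitrogen and N6, which is bonded back to C9. C9 is a saturated carbon that bears a methyl group and a hydroxyl group beside its two ring neighbours N12 and N6. C4 is a carbonyl carbon, held between N12 and the unlabelled nitrogen. The unlabelled nitrogen is bonded to N6, and each of the three ring nitrogens carries one hydrogen. Counted off the drawing, the bonds to hydrogen are three in the methyl group, one in the hydroxyl group and three on nitrogen, seven in all. Two ring bonds are cut: N12-C4 breaks and C9-N6 breaks. One bond is new: N6-C4 forms across the ring. C9-N12, drawn single in the reactant, rises to a double bond. The reacting atoms C9, N12, C4 and N6 form a ring of four at the transition state. What leaves on one side is `[H]/[N:12]=[C:9](/C)O`, in which C9 keeps its methyl and hydroxyl groups and N12 keeps its one hydrogen. On the other side stands `O=[C:4]1N[NH:6]1`, a ring of three members made of C4, the unlabelled nitrogen and N6, with the carbonyl oxygen still on C4. Every hydrogen sits on the same atom at the end as at the start. The level is ωB97M-V/def2-TZVP on geometries from B3LYP-D3(BJ)/def2-SVP in the gas phase throughout; each barrier is counted from the minimum at the reactant end of the path. A frequency calculation at B3LYP-D3(BJ)/def2-SVP gives the zero-point and thermal terms; the temperature is 298.15 K. From electronic energy to free energy, the first reaction's barrier in kcal/mol reads 86.5 (electronic energy), 83.3 (zero-point energy added), 83.5 (enthalpy), 83.1 (free energy, harmonic, 1 atm), 83.1 (free energy, low modes after Grimme, 1 M).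

The second reaction starts from `C=[C:11]([N:7](C)[NH2:1])[CH2:13]C`, an open chain. C11 is an alkene carbon: it is double-bonded to a terminal methylene group, it carries an ethyl group through C13, and it is bonded to the nitrogen N7. N7 bears a methyl group and the amino nitrogen N1, and N1 holds two hydrogens, one of them H1. The bonds to hydrogen, counted off the drawing, are two on the methylene end, two on C13, three on the methyl end of the ethyl group, three on the methyl group of N7 and two on N1, twelve in all. Two bonds are cut here as well: N1-H1 breaks and C13-C11 breaks. One bond is new: C13-H1 forms. H1 leaves the nitrogen N1 and ends on the carbon C13. N7-N1, drawn single in the reactant, rises to a double bond. The ethyl group with the former H1 on C13 is `C[CH3:13]`, ethane. The rest is `[H]/[N:1]=[N+:7](/C)[C-:11]=C`: the methylene end, C11, N7 with its methyl group, and N1 with its remaining hydrogen. This fragment is drawn with a positive formal charge on N7 and a negative formal charge on C11, which is left with two bonded neighbours. The second reaction's barrier in kcal/mol: electronic energy 90.9; with zero-point energy 85.4; enthalpy 85.7; free energy (harmonic, 1 atm) 84.6; free energy (low modes after Grimme, 1 M) 84.7. From 1 atm to 1 M neither free-energy barrier moves: in each reaction one species becomes one saddle point. What is left of the last step once the standard state is set aside, 0.0 in the first reaction and +0.1 kcal/mol in the second, is the low modes' treatment after Grimme.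

Read by which atoms take part, in the second reaction a hydrogen is among the atoms whose bonds form or break, in the first reaction none is; both start from one molecule and end as more than one. The drawings show further likenesses. In each, two bonds break, one forms, and one bond to nitrogen goes from single to double. Each reactant holds a nitrogen-nitrogen single bond. The drawings also show differences. The first reactant is a ring with two oxygen atoms, the second a chain of carbon, nitrogen and hydrogen alone. The new bond joins nitrogen to carbon in the first reaction and carbon to hydrogen in the second reaction. The new double bond lies between carbon and nitrogen in the first reaction and between the two nitrogens in the second reaction. Both products of the first reaction are drawn free of formal charges, whereas one product of the second reaction carries two.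

For a ring cleavage whose reacting atoms close a ring of four while all hydrogens stay where they are, -3.2 kcal/mol is the first reaction's zero-point step; the 2,894 reactions from one molecule with no hydrogen among the atoms whose bonds form or break, whose changing bonds close a ring of four, have a median of -1.9, with the first tenth at -3.3 and the last at -0.8 kcal/mol: it lies between the two tenths. With H1 passing from nitrogen N1 to carbon C13, among the 268 reactions from one molecule, where a hydrogen goes from nitrogen to carbon, the zero-point step has a median of -3.8 and its first and last tenth at -5.5 and -2.9 kcal/mol: the second reaction's, -5.5 kcal/mol, lies just at the first of these two tenths. Ring cleavage and hydrogen transfer can then be placed next to each other: zero-point energy shifts the second reaction's barrier by -5.5 and the first reaction's by -3.2 kcal/mol; 2.3 kcal/mol lies between the two steps, and the lower one is the second reaction's. The bonds to hydrogen have been counted off both reactant drawings, and the first reaction has seven modes above 2,500 cm-1 in the reactant and seven at the saddle point; the second has twelve and eleven; in both the first count equals the number of bonds to hydrogen atoms. Among the twelve, N1-H1 is the bond to hydrogen that breaks in the second reaction; of the two zero-point steps the modes above 2,500 cm-1 give -0.5 in the first reaction and -5.2 kcal/mol in the second, 4.7 kcal/mol apart, the lower in the second reaction; all other modes together give -2.7 in the first and -0.3 kcal/mol in the second. Pairs built in the same manner, one member with a moving hydrogen and one with all hydrogens at rest, have been counted too: as in 78 of 100 pairs of this kind, the reaction with a hydrogen among the atoms whose bonds form or break has the lower zero-point step. The modes above 2,500 cm-1 are the stretches of the bonds to hydrogen; in the second reaction the one such bond that breaks has no stretch of that kind at the saddle point: it has become the motion over the barrier, which carries no zero-point energy: so the second reaction's barrier with zero-point energy falls. Between the ring cleavage and the ethane expulsion, in electronic energy the second reaction's barrier is the higher by 4.4 kcal/mol, in free energy (low modes after Grimme, 1 M) by 1.6 kcal/mol: the gap has shrunk by 2.8 kcal/mol.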